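`[H]/[N:3]=[CH:1]/C(=C)O[C:5](=C)[CH:8]=O`

The bonds to be made and broken at C1, N3, C5 and C8 are read from the drawn reaction `[H]/[N:3]=[CH:1]/C(=C)O[C:5](=C)[CH:8]=O>>C=C1O[C:5](=C)[CH:1]1[NH:3][CH:8]=O`. Sorted by what happens to the bonds, this step stands with steps that start from one molecule, from a public data set, recomputed alike, in which likewise a carbon-carbon bond forms, a carbon-nitrogen bond forms, a carbon-carbon bond breaks and a carbon-nitrogen double bond becomes a single bond. The class takes in which changing bonds share an atom and leaves out all else in a structure; in size the members go up to 10 non-hydrogen atoms. The reactant is one open-chain molecule in which a single oxygen atom links two carbons, each of which carries a methylene end. One of these two carbons is C5, which also bears the formyl group; the carbon of that group is C8, and it holds one hydrogen and a double bond to oxygen. The other carbon carries C1, the carbon of an imine. C1 holds one hydrogen and a double bond to the nitrogen N3, and N3 holds one hydrogen. C5-C8 breaks, and the formyl group is lost from C5. C8-N3 forms and places that group on the nitrogen. C5-C1 forms between the oxygen-bearing carbon and the imine carbon, and C1-N3 drops to a single bond. At the saddle point the reacting atoms C5, C1, N3 and C8 form a ring of four atoms. New in the product is a four-membered ring made of the oxygen, C5, C1 and the carbon next to C1. C1 now bears a formamide nitrogen, and N3 bears hydrogen and the formyl group. On geometries from B3LYP-D3(BJ)/def2-SVP throughout: electronic energies in the gas phase, with barriers from the minimum at the reactant end of the path. +0.1 kcal/mol: by so much this step's barrier moves from B3LYP-D3(BJ)/def2-SVP, 65.7 kcal/mol, to ωB97M-V/def2-TZVP, 65.8 kcal/mol. Over 101 steps of the class, computed alike, that change has a median of -0.3 kcal/mol; its middle eight tenths run from -3.8 kcal/mol to +4.2 kcal/mol: this step lies inside that span. A small median move, -0.3 kcal/mol: the allowance is what to mind; what carries over to a next step computed alike is the barrier at B3LYP-D3(BJ)/def2-SVP plus the class's median, with an allowance of 4.5 kcal/mol, as an estimate of the barrier at ωB97M-V/def2-TZVP: the sum lay that near in eight of ten or more of the steps counted. Left as it stands, this step's 65.7 kcal/mol at B3LYP-D3(BJ)/def2-SVP lies 0.1 kcal/mol from its barrier at ωB97M-V/def2-TZVP; with the median added the sum reads 65.4 kcal/mol and misses by 0.4 kcal/mol: within the allowance; for this one step adding the median widens the miss. This step is itself among the 101 steps counted.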